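What happens to the bonds when this substituted ring loses dinitrogen, how far along its path does the saddle point lie, and does this step go with its class?

Start with what sits on the reacting atoms in `C[Si](C)(C)C[C:1]1=[C:3](C(F)(F)F)[CH2:2][N:9]=[N:6][CH2:4]1`. C1 carries a trimethylsilylmethyl group: a methylene carbon outside the ring, bonded to a silicon that holds three methyl groups. C3 carries a trifluoromethyl group. These two carbons are joined by the ring's carbon-carbon double bond, so each substituent stands on one end of that double bond. C2 is a methylene carbon next to C3, and C4 is a methylene carbon next to C1; each bears two hydrogens and no substituent. N9 is bonded to C2, N6 is bonded to C4, and the two nitrogens share a double bond and bear nothing else. The reactant is a six-membered ring of four carbons and two nitrogens. Read around it, the atoms run C1, C3, C2, N9, N6, C4 and back to C1.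

The whole step, as drawn, is `C[Si](C)(C)C[C:1]1=[C:3](C(F)(F)F)[CH2:2][N:9]=[N:6][CH2:4]1>>C[Si](C)(C)C[C:1]([C:3](C(F)(F)F)=[CH2:2])=[CH2:4].[N:9]#[N:6]`. As drawn, from left to right, this step is a retro-Diels-Alder loss of dinitrogen from a 3,6-dihydropyridazine to a diene.

Now go through the changes one bond at a time. Two bonds break, C2-N9 and C4-N6, and these are the ring's two carbon-nitrogen single bonds. The ring opens at those two places, and N9 and N6 leave as the molecule `[N:9]#[N:6]`. N6-N9 is a double bond in the ring and a triple bond in that small product. On the carbon side, C2-C3 rises to a double bond, and C1-C4 rises to a double bond. C3-C1 drops to a single bond. Apart from the two that break, every change is a change of order between atoms that are already bonded. The carbon fragment is the diene `[CH2:4]=[C:1](C[Si](C)(C)C)[C:3](=[CH2:2])C(F)(F)F`. C2 and C4 are its two methylene ends, while C3 and C1 are its inner carbons. The trifluoromethyl group stays on C3 and the trimethylsilylmethyl group stays on C1. What remains to ask is where the saddle point stands between these two ends of the step.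

How far a bond has come means the share that it has made of its change in Wiberg bond order between the path's two ends; energies are electronic, at B3LYP-D3(BJ)/def2-SVP, in the gas phase, counted from the minimum at the reactant end of the path. This step's barrier is 11.2 kcal/mol and its reaction energy -29.8 kcal/mol. The saddle point in numbers: C2-N9 1.79 Å (bond order 0.60) and C4-N6 1.89 Å (bond order 0.55). There the two breaking bonds have come 40% of their way on the mean; in its class, 274 steps computed alike, the median is 38% and eight of ten lie between 35% and 41%: this step lies at the upper edge of that span, within a point of its end. Cut in two at their median reaction energy, -31.5 kcal/mol, these steps stand so: the more downhill half has its saddle points at a median of 38%, the other half at 39%: within a point of each other: in this class the two halves do not part; this step is of the less downhill half. Beside two other classes computed alike, from the most downhill on, each with its median reaction energy and the median of how far the bonds have come at its saddle points: this step's class, 274 steps: -31.5 kcal/mol, 38%; a hetero-Diels-Alder reaction of a heterodiene with an alkene, 165 steps: -29.0 kcal/mol, 35%; a 1,3-dipolar cycloaddition of nitrous oxide to an alkene, 71 steps: +0.9 kcal/mol, 42%. A next step of this step's class has 3 points to allow for around the class's median: eight of ten or more of its steps keep within that. With the geometries unchanged, a better level, ωB97M-V/def2-TZVP, gives this step a reaction energy of -34.9 kcal/mol. At ωB97M-V/def2-TZVP the median reaction energy for this step's class would be about -36 kcal/mol in place of -31.5 kcal/mol. At ωB97M-V/def2-TZVP the median reaction energy for the 1,3-dipolar cycloaddition of nitrous oxide to an alkene would be about -5 kcal/mol in place of +0.9 kcal/mol, so over half of the steps counted for it are downhill, not uphill.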